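Start with `O=[C:2]=[CH:3]F`. You can see that C3 carries a fluorine and a hydrogen and is double-bonded to C2, which is double-bonded in turn to its own oxygen. Now take `COC[CH:4]=[O:5]`, where C4 carries a hydrogen and a methoxymethyl group and is double-bonded to O5. Put both beside the product and you have `O=[C:2]=[CH:3]F.COC[CH:4]=[O:5]>>COC[C@@H:4]1[C@@H:3](F)[C:2](=O)[O:5]1`.

The step drawn here, read from left to right, is a [2+2] cycloaddition of a ketene with a carbonyl compound to a beta-lactone.

Which bonds have to change? C3-C4 and C2-O5 form, while C3-C2 and C4-O5 each drop to a single bond. The product is drawn with a four-membered ring.

What should you look for in the energy? One would expect the fluorine on C3 to make C2 more electrophilic and to bring the barrier down against a ketene without it. The forecaster reasoned that the methoxymethyl group would do little to activate the aldehyde. It judged that the attack of O5 on C2 would remain a real electronic reorganization. For the overall energy, the forecaster reasoned that trading two pi bonds for two new single bonds would release much energy. It expected the four-membered ring to take part of that back, and it judged the net result to lie downhill.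

So how high is the barrier, and high above what? What follows is electronic energy at ωB97M-V/def2-TZVP on geometries from B3LYP-D3(BJ)/def2-SVP in the gas phase wherever nothing else is named, with each barrier counted from the separated molecules. For this saddle point the calculation gives a barrier of 11.0 kcal/mol in electronic energy above the separated molecules at ωB97M-V/def2-TZVP//B3LYP-D3(BJ)/def2-SVP in the gas phase. The blind forecast of 24.0 kcal/mol for the barrier in electronic energy above the separated molecules at ωB97M-V/def2-TZVP//B3LYP-D3(BJ)/def2-SVP in the gas phase lies 13.0 kcal/mol over the calculated value.

Is there another place to start? The two partners can also rest together. The climb then comes out as a barrier of 16.7 kcal/mol in electronic energy above the complex of the two partners at ωB97M-V/def2-TZVP//B3LYP-D3(BJ)/def2-SVP in the gas phase.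

Now take the distance between the two starting points. Counted from the complex of the two partners the barrier in electronic energy at B3LYP-D3(BJ)/def2-SVP in the gas phase is 7.4 kcal/mol higher than counted from the separated molecules. Keep basis-set superposition in mind: with a double-zeta basis, partners that sit close use each other's basis functions, so the complex and the saddle point both come out a few kcal/mol too low relative to the separated molecules.

What happens to the barrier when you change the method and leave the structures alone? Keeping the structures of the saddle point and of the minima on both sides as B3LYP-D3(BJ)/def2-SVP gave them, the barrier in electronic energy above the separated molecules in the gas phase is 7.4 kcal/mol at B3LYP-D3(BJ)/def2-SVP, 12.3 kcal/mol at M06-2X/6-311+G(d,p), 6.4 kcal/mol at PBE0-D3(BJ)/def2-TZVP, 12.3 kcal/mol at ωB97X-D/6-311+G(d,p) and 11.0 kcal/mol at ωB97M-V/def2-TZVP. Take two of those methods in turn. Set against B3LYP-D3(BJ)/def2-SVP, M06-2X/6-311+G(d,p)//B3LYP-D3(BJ)/def2-SVP raises the barrier, counted from the separated molecules, by 4.8 kcal/mol, both in electronic energy in the gas phase. Likewise, set against B3LYP-D3(BJ)/def2-SVP, ωB97X-D/6-311+G(d,p)//B3LYP-D3(BJ)/def2-SVP raises the barrier, counted from the separated molecules, by 4.8 kcal/mol, both in electronic energy in the gas phase.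

Where does the step lead? The path ends with a -39.5 kcal/mol reaction energy in electronic energy between the minima at the two ends of the path at ωB97M-V/def2-TZVP//B3LYP-D3(BJ)/def2-SVP in the gas phase. Beside it stands a -37.1 kcal/mol reaction energy in electronic energy between the minima at the two ends of the path at B3LYP-D3(BJ)/def2-SVP in the gas phase. For the whole reaction you have a -47.7 kcal/mol reaction energy in electronic energy between the separate, relaxed molecules of the two sides at ωB97M-V/def2-TZVP//B3LYP-D3(BJ)/def2-SVP in the gas phase. The blind forecast of -26.0 kcal/mol for the reaction energy in electronic energy between the separate, relaxed molecules of the two sides at ωB97M-V/def2-TZVP//B3LYP-D3(BJ)/def2-SVP in the gas phase lies 21.7 kcal/mol over the calculated value.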